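On seeing `C=CC(O)=C=N` beside `[H]/N=C(\[C-]=[O+]/[H])C=C`, the forecaster thought of a shift of the vinyl group from one carbon to its neighbour. The labelled reaction is `C=[CH:3][C:1](=[C:2]=N)[OH:6]>>[H]/N=[C:2](\[C-:1]=[O+:6]/[H])[CH:3]=C`. In the reactant the vinyl carbon C3 is bonded to C1, and C1 also bears the hydroxyl group through O6. C1 is drawn with a double bond to C2, and C2 with a second double bond to nitrogen. In the product C3 is bonded to C2, and C1 keeps only C2 and O6 as neighbours. The C3-C2 bond forms and the C1-C3 bond breaks. The three carbons C1, C2 and C3 are the reacting atoms, and they make a ring of three atoms at the saddle point.

The forecaster reasoned that the product end is a divalent carbon carrying only the hydroxyl group. It reasoned that the drawn charges should stand for an oxygen lone pair pushing into the empty orbital of that carbon. The forecaster pictured the step as the reverse of the easy collapse of such a carbene into a cumulated system. In the forecaster's view the molecule would have to give up its cumulated double bonds to create the carbene. The forecaster argued that the hydroxyl group would steady the divalent carbon somewhat, and that conjugation of the vinyl group with the new imine would help as well. It reasoned that neither effect would make up for the loss of the cumulated system. The forecaster concluded that the step should cost much energy and should have a high barrier. The forecaster inferred that the transition state would lie late and would look like the carbene product. For the geometry it expected the migrating carbon to bridge the other two carbons. The forecaster thought that the forming bond should already be fairly short, and that the breaking bond should be considerably stretched.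

The geometry of the bridge comes before the energies. In the optimised saddle point the new bond shows a C3-C2 distance of 1.64 Å at the transition state, against a C3-C2 distance of 1.48 Å at the product end of the path. For this bond, the blind forecast of 1.75 Å for C3-C2 at the transition state is 0.11 Å longer than the calculated value and counts as a hit. The bond that is given up starts from a C1-C3 distance of 1.46 Å at the reactant end of the path, and the bridged structure has a C1-C3 distance of 1.80 Å at the transition state. The forecast of 1.95 Å for C1-C3 is 0.15 Å longer than the calculated value and counts as a hit. The vibration that carries the molecule over the top appears as a single imaginary frequency of 487i cm-1, and within it C1-C3 makes up 78% of the stretching of the two forming and breaking bonds in the imaginary mode.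

How high does this bridged structure lie? As a convention, barriers are counted from the minimum at the reactant end of the path; unless something else is named they are given in electronic energy, in the gas phase, at M06-2X/def2-TZVP//B3LYP-D3(BJ)/def2-SVP. The computed path leads over a 59.5 kcal/mol barrier in electronic energy above the minimum at the reactant end of the path at M06-2X/def2-TZVP//B3LYP-D3(BJ)/def2-SVP in the gas phase. Regarding that height, the blind forecast of 60.0 kcal/mol for the barrier in electronic energy above the minimum at the reactant end of the path at M06-2X/def2-TZVP//B3LYP-D3(BJ)/def2-SVP in the gas phase lies 0.5 kcal/mol over the calculated value and counts as a hit. The far side of the path ends at a reaction energy of 36.1 kcal/mol in electronic energy between the minima at the two ends of the path at M06-2X/def2-TZVP//B3LYP-D3(BJ)/def2-SVP in the gas phase.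

How far has the bonding changed at the top? In what comes next, the charges are IAO charges and the bond orders are of Wiberg's kind, in the IAO basis, at B3LYP-D3(BJ)/def2-SVP. The two bonds to the migrating carbon are found with a bond order of 0.67 for C3-C2 at the transition state and a bond order of 0.51 for C1-C3. The flanking bonds carry a bond order of 1.19 for C1-O6 and a bond order of 1.35 for C1-C2. Set against the two ends of the path, C3-C2 stands at 63% of its change in bond order, and C1-C3 stands at 54% of its change in bond order. On average the two forming and breaking bonds stand at 58% of their change in bond order. As to the place of the saddle point along the path, the blind forecast that the transition state would be late does not hold: this is a central transition state.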